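In `O=C(C1[C@H]2CC[C@]([C@H]2[C@@H](OC=1)O[C@@H]1O[C@@H]([C@@H](O)[C@H](O)[C@H]1O)CO)(C)[OH:7])O.c1c(cc[n+:8]([C:1](C)=O)c1)N(C)C.[C:6](=O)([O-:3])C>>O=C(O)C1=CO[C@H]([C@H]2[C@@H]1CC[C@]2(C)[O:7][C:1](=O)C)O[C@H]1[C@@H]([C@H]([C@@H]([C@@H](CO)O1)O)O)O.O=[C:6]([OH:3])C.c1(cc[n:8]cc1)N(C)C`, the hydroxyl group O7-H7 sits on a ring carbon that also bears a methyl group, so the alcohol is tertiary. C1 is the carbonyl carbon of an acetyl group, and it is bonded to N8, the ring nitrogen that carries the formal positive charge. A dimethylamino group stands on the same ring, opposite N8. O3 carries the formal negative charge of the acetate, on C6. O7-C1 and H7-O3 form, while C1-N8 and O7-H7 break.

What happens here is an acyl transfer from an acyl pyridinium ion to an alcohol, with a carboxylate taking the proton.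

The forecaster reasoned that the acetyl dimethylaminopyridinium would be a very good electrophile and that the pyridine would be a good leaving group. It expected the main cost to come from the tertiary carbinol, whose oxygen should approach C1 with difficulty. The ordered arrangement of the three partners was thought to require some reorganisation of the ion pair. For the geometry, the forecaster argued that an alcohol would be a weak nucleophile, competent only as its proton moved to the acetate. A neutral alcohol adding to the carbonyl would create a poorly stabilised oxonium-like centre. Proton transfer should therefore be well advanced at the saddle point, with H7-O3 only slightly longer than a normal hydroxyl bond. O7-C1 should be clearly longer than a finished single bond and should be typical of a near-tetrahedral carbon approached by an alkoxide-like oxygen.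

The breaking bonds appear in the reactants as C1-N8 measuring 1.46 Å at the path's start and O7-H7 measuring 1.01 Å at the reactant end. The optimised saddle point has lengths of 1.96 Å for O7-C1 and 1.29 Å for H7-O3 and 1.52 Å for C1-N8 and 1.13 Å for O7-H7. At the attacked acetyl carbon, the guess of 1.75 Å for O7-C1 was 0.21 Å too short. The guess of 1.12 Å for H7-O3 lay 0.17 Å too short.

The Wiberg bond orders were computed with GFN2-xTB. The forming bonds appear at the saddle point as O7-C1 with a bond order of 0.33 in the transition structure and H7-O3 with a bond order of 0.33. The breaking bonds appear as C1-N8 with a bond order of 0.84 and O7-H7 with a bond order of 0.49. The acetate contributes C6-O3 with a bond order of 1.36. In the products, the new bonds appear as O7-C1 measuring 1.35 Å at the end of the path and H7-O3 measuring 0.98 Å at the path's product end.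

How high is the step? The source of energies and structures is a neural network potential, OrbMol v2. The potential was fitted to ωB97M-V with def2-TZVPD. A small network taught on like steps at the potential's target DFT level adjusted the electronic energies and left the geometries unchanged. Barriers count from the minimum on the reactant side, in gas-phase electronic energy; in that minimum the molecules lie together as one complex. The computation yields a 9.9 kcal/mol barrier. The blind guess of 13.0 kcal/mol for the barrier ended up 3.1 kcal/mol too high. For the step as a whole, the computed balance is a reaction energy of -18.0 kcal/mol, from one end of the path to the other, the products staying together as one complex. Just one starting arrangement and conformer of the partners was followed. Zero-point energy is left out of the electronic energies, while a hydrogen moves in this step. A hydrogen bond that is not drawn joins a hydroxyl hydrogen that stays on its atom to a carbonyl oxygen (one bond from C1) at all three points. At the end of this path the pyridine has left the carbon; a shallow tetrahedral adduct on the way is not ruled out at the reference level.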